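I start with the drawing. The diene is `Cl[C:3]([CH:8]=[CH2:9])=[CH2:7]`. Chlorine sits on C3, an inner carbon of the diene, and the methylene end C7 is bonded directly to C3. C8 is the other inner carbon, and it carries the methylene end C9. The aldehyde is `Clc1ccccc1[CH:1]=[O:2]`. Its carbonyl carbon C1 carries a benzene ring with a chlorine at the ortho position, and O2 is double-bonded to C1.

I write one reaction out in full: `Cl[C:3]([CH:8]=[CH2:9])=[CH2:7].Clc1ccccc1[CH:1]=[O:2]>>Clc1ccccc1[C@@H:1]1[CH2:9][CH:8]=[C:3](Cl)[CH2:7][O:2]1`. Two bonds form. C1 must bond to one end of the diene and O2 to the other, so a ring of six atoms closes. There are two ways to pair the ends, and I settle them now. On the para paths, C9-C1 forms and C7-O2 forms. On the meta paths, C7-C1 forms and C9-O2 forms. Either way, C3-C8 rises to a double bond, while C3-C7, C8-C9 and C1-O2 each drop to a single bond. Each pairing comes in an endo and an exo form, so I have four names: exo para, endo meta, exo meta, endo para. Both meta paths end in `ClC1=CCO[C@@H](c2ccccc2Cl)C1`. The para paths end in `ClC1=CC[C@@H](c2ccccc2Cl)OC1` and `ClC1=CC[C@H](c2ccccc2Cl)OC1`. These are mirror images, and each para path gives both.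

What should one expect from the structures alone? The forecaster reasoned that the chlorine on C3 would donate into the diene and enrich C7 more than C9. It reasoned that the ortho chlorine would make C1 more electrophilic, and that C1 would want the richest terminus. It expected lower barriers on the meta paths and higher ones on the para paths. For each pairing it expected endo to edge out exo, by a smaller margin than the split between meta and para. It thought that attraction between the aryl ring and the diene would compensate for what the endo arrangement costs. The forecaster expected that the endo meta path would come lowest, then exo meta, then endo para, with exo para highest.

Energies are given in electronic energy at ωB97M-V/def2-TZVP//B3LYP-D3(BJ)/def2-SVP in the gas phase and a barrier is counted from the separated molecules, unless something else is named. Now the four barriers. The blind forecast that the barriers would rise in the order the endo meta path, the exo meta path, the endo para path and the exo para path holds as far as the calculation tells them apart: in rising order of the barrier in electronic energy above the separated molecules at ωB97M-V/def2-TZVP//B3LYP-D3(BJ)/def2-SVP in the gas phase: the endo meta path, 21.3 kcal/mol; the exo meta path, 24.2 kcal/mol, and the endo para path, 24.5 kcal/mol, about the same; the exo para path, 26.7 kcal/mol.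

I stay with the meta pair for a moment. The endo meta path is favoured over the exo meta path, of the paths computed. In numbers, the barrier in electronic energy above the separated molecules at ωB97M-V/def2-TZVP//B3LYP-D3(BJ)/def2-SVP in the gas phase of the endo meta path lies 2.9 kcal/mol below that of the exo meta path. Now I set the para paths beside the endo meta path. The barrier in electronic energy above the separated molecules at ωB97M-V/def2-TZVP//B3LYP-D3(BJ)/def2-SVP in the gas phase of the endo meta path lies 3.2 kcal/mol below that of the endo para path. The barrier in electronic energy above the separated molecules at ωB97M-V/def2-TZVP//B3LYP-D3(BJ)/def2-SVP in the gas phase of the endo meta path lies 5.4 kcal/mol below that of the exo para path.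

I turn to the products. In rising order of the reaction energy in electronic energy between the separate, relaxed molecules of the two sides at ωB97M-V/def2-TZVP//B3LYP-D3(BJ)/def2-SVP in the gas phase: the endo meta path, -27.6 kcal/mol, and the exo meta path, -27.6 kcal/mol, and the endo para path, -27.2 kcal/mol, and the exo para path, -27.2 kcal/mol, about the same.

Now I go inside the transition states. On every path the reacting atoms form a ring of six atoms. By bond order is meant the Wiberg bond order in the IAO basis, by charge the IAO charge, at B3LYP-D3(BJ)/def2-SVP. The transition state is central in all four paths.

I start with the meta paths. On the exo side, C7-C1 has made 45% of its change in bond order at the transition state of the exo meta path, and C9-O2 has made 41% of its change in bond order. On the endo side, C7-C1 has made 46% of its change in bond order at the transition state of the endo meta path, and C9-O2 has made 42% of its change in bond order. Now para. On the exo side, C9-C1 has made 43% of its change in bond order at the transition state of the exo para path, and C7-O2 has made 44% of its change in bond order. C7-O2 and C9-C1 are about equally far along at the transition state of the exo para path. On the endo side, C9-C1 has made 45% of its change in bond order at the transition state of the endo para path, and C7-O2 has made 43% of its change in bond order. At the transition state of the endo para path, C9-C1 and C7-O2 are about equally far along.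

The two carbonyl atoms are my next stop. I read 0.15 e on C1 at the transition state of the endo meta path, with -0.44 e on O2. I read 0.15 e on C1 at the transition state of the exo meta path, with -0.43 e on O2. I read 0.15 e on C1 at the transition state of the endo para path, with -0.43 e on O2. I read 0.13 e on C1 at the transition state of the exo para path, with -0.42 e on O2.

One last look at the barriers. I note a barrier of 15.8 kcal/mol in electronic energy above the separated molecules at B3LYP-D3(BJ)/def2-SVP in the gas phase on the endo meta path. Beside it I set a barrier of 18.9 kcal/mol in electronic energy above the separated molecules at B3LYP-D3(BJ)/def2-SVP in the gas phase on the exo meta path. Then comes a barrier of 18.9 kcal/mol in electronic energy above the separated molecules at B3LYP-D3(BJ)/def2-SVP in the gas phase on the endo para path. The fourth entry is a barrier of 21.3 kcal/mol in electronic energy above the separated molecules at B3LYP-D3(BJ)/def2-SVP in the gas phase on the exo para path.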